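In `C/[CH:1]=[CH:8]/[CH-:9][N+:7]#[C:4]C(F)(F)F`, C1 carries a methyl group and is doubly bonded to C8, while C4, at the other end of the chain, carries a trifluoromethyl group and is triply bonded to N7. Between these ends stand C9, with a formal negative charge, and N7, with a formal positive charge. The step leads to `C[C@H:1]1[CH:8]=[CH:9][N:7]=[C:4]1C(F)(F)F`. Its ring holds five atoms, with the methyl and trifluoromethyl groups on neighbouring carbons. In that ring C4-C1 is the new bond, C8-C1 drops to a single bond, N7-C4 drops to a double bond and C9-C8 rises to a double bond. The step drawn here, read from left to right, is a 1,5-electrocyclisation of a C-vinyl nitrile ylide.

How high is the barrier of this step? From which starting point is it counted, and how far does the number move with the level of theory and with the medium? Unless something else is named, an energy here is an electronic energy at ωB97M-V/def2-TZVP on geometries from B3LYP-D3(BJ)/def2-SVP in the gas phase and a barrier is counted from the reactant at its lowest located minimum. The calculation gives this step an 11.8 kcal/mol barrier above the reactant at its lowest located minimum, in electronic energy at ωB97M-V/def2-TZVP//B3LYP-D3(BJ)/def2-SVP in the gas phase. The path also has a starting point of its own, which gives an 11.2 kcal/mol barrier above the minimum at the reactant end of the path, in electronic energy at ωB97M-V/def2-TZVP//B3LYP-D3(BJ)/def2-SVP in the gas phase.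

Now the level of theory, with the structures held fixed. On the geometries optimised at B3LYP-D3(BJ)/def2-SVP, the saddle point's and those of the minima on both sides, the barrier in electronic energy above the reactant at its lowest located minimum in the gas phase comes to 13.8 kcal/mol at B3LYP-D3(BJ)/def2-SVP, 14.0 kcal/mol at B3LYP-D3(BJ)/def2-TZVP, 13.4 kcal/mol at ωB97X-D/def2-SVP and 11.8 kcal/mol at ωB97M-V/def2-TZVP. A first comparison stays with one functional and changes the basis: going from B3LYP-D3(BJ)/def2-SVP to B3LYP-D3(BJ)/def2-TZVP//B3LYP-D3(BJ)/def2-SVP, in electronic energy in the gas phase, moves the barrier, counted from the reactant at its lowest located minimum, by 0.2 kcal/mol: the two values count as about the same. A second comparison keeps the basis and changes the functional: going from B3LYP-D3(BJ)/def2-SVP to ωB97X-D/def2-SVP//B3LYP-D3(BJ)/def2-SVP, in electronic energy in the gas phase, moves the barrier, counted from the reactant at its lowest located minimum, by 0.4 kcal/mol: the two values count as about the same.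

The medium comes last, with two continuum models for each of two solvents. For the first solvent, the barrier, counted from the reactant at its lowest located minimum, moves by 0.6 kcal/mol on the way from the gas phase into a conductor-like polarizable continuum model of acetonitrile, at B3LYP-D3(BJ)/def2-SVP, in electronic energy: the two values count as about the same, and the barrier, counted from the reactant at its lowest located minimum, moves by 1.0 kcal/mol on the way from the gas phase into the SMD (solvation model based on density) continuum model of acetonitrile, at B3LYP-D3(BJ)/def2-SVP, in electronic energy: the two values count as about the same. For the second solvent, the barrier, counted from the reactant at its lowest located minimum, moves by 0.3 kcal/mol on the way from the gas phase into a conductor-like polarizable continuum model of toluene, at B3LYP-D3(BJ)/def2-SVP, in electronic energy: the two values count as about the same, and the barrier, counted from the reactant at its lowest located minimum, moves by 1.0 kcal/mol on the way from the gas phase into the SMD (solvation model based on density) continuum model of toluene, at B3LYP-D3(BJ)/def2-SVP, in electronic energy: the two values count as about the same.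

There remains the place where the step ends. The path has a -40.2 kcal/mol reaction energy between the minima at the two ends of the path, in electronic energy at B3LYP-D3(BJ)/def2-SVP in the gas phase. The step has a -47.9 kcal/mol reaction energy between the minima at the two ends of the path, in electronic energy at ωB97M-V/def2-TZVP//B3LYP-D3(BJ)/def2-SVP in the gas phase.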